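On seeing `COC[CH2:7][OH:8].C1C[C:3](=[O:2])C1>>COC[CH:7]=[O:8].C1C[CH:3]([OH:2])C1`, the forecaster thought of one cyclic motion that carries two hydrogens across at once. As drawn, from left to right, this step is an uncatalysed transfer of two hydrogens from an alcohol to a carbonyl group. Partner A is `COC[CH2:7][OH:8]`, which bears H7, H8, C7 and O8, and partner B is `[O:2]=[C:3]1CCC1`, which bears O2 and C3. In partner A the carbon C7 bears H7 and a methoxymethyl group, and the oxygen O8 bears H8. In partner B the carbonyl carbon C3 lies in a four-membered ring and is double-bonded to O2. Read from the drawing, H7 leaves C7 for C3 and H8 leaves O8 for O2. The bonds H7-C3 and H8-O2 form, H7-C7 and O8-H8 break, C7-O8 rises to a double bond and C3-O2 drops to a single bond.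

The forecaster pictured H7 travelling as a hydride and H8 as a proton. It reasoned that no metal or base was present to prepare either partner, so the whole cost of the exchange would fall on a single transition state. The forecaster argued that the cyclic arrangement would freeze several rotations and add a further cost. The methoxymethyl group was thought to make H7 slightly less available to leave. The forecaster expected the four-membered ring to make C3 eager to become tetrahedral, and that should lower the cost of adding H7 there. It reasoned that the reaction energy would be close to balance and that the making and breaking of bonds would be symmetric. That balance should place H7 roughly midway between C7 and C3. The forecaster expected H7-C3 to be marginally longer than H7-C7 at that point. The forecaster concluded that these costs and offsets would fix the height of the barrier, and that the transition state would be central.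

The first question for the calculation is the energy of the whole exchange. Unless something else is named, an energy here is a free energy (harmonic, 1 atm) at ωB97M-V/def2-TZVP on geometries from B3LYP-D3(BJ)/def2-SVP in the gas phase and a barrier is counted from the complex of the two partners. Across the step the calculation gives a reaction energy of 4.6 kcal/mol at ωB97M-V/def2-TZVP//B3LYP-D3(BJ)/def2-SVP in the gas phase, in free energy (harmonic, 1 atm), between the minima at the two ends of the path. At this level and between these minima, the step lies uphill of the near balance that the forecaster expected. The height of the climb comes next. One set of structures, the saddle point and the minima on both sides as optimised at B3LYP-D3(BJ)/def2-SVP, gives a barrier in free energy (harmonic, 1 atm) above the complex of the two partners in the gas phase of 28.4 kcal/mol at B3LYP-D3(BJ)/def2-SVP, 31.0 kcal/mol at B3LYP-D3(BJ)/def2-TZVP, 34.6 kcal/mol at M06-2X/6-311+G(d,p), 27.4 kcal/mol at PBE0-D3(BJ)/def2-TZVP and 34.7 kcal/mol at ωB97M-V/def2-TZVP. The blind forecast of 37.0 kcal/mol for the barrier in free energy (harmonic, 1 atm) above the complex of the two partners at ωB97M-V/def2-TZVP//B3LYP-D3(BJ)/def2-SVP in the gas phase was 2.3 kcal/mol too high.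

The geometry of the saddle point is the next matter, and the bond from C7 to H7 is the place to begin. The computed path runs from H7-C7 measuring 1.11 Å at the reactant end of the path to H7-C7 measuring 1.33 Å at the transition state. The forecast of 1.33 Å for H7-C7 was exactly right, which counts as a hit. On the receiving carbon, the optimised structure has H7-C3 measuring 1.33 Å. The forecast of 1.38 Å for H7-C3 was 0.05 Å too long, which counts as a hit. The other hydrogen stands between O8 and O2, with O8-H8 measuring 1.22 Å and H8-O2 measuring 1.17 Å.

Charges are IAO charges and bond orders are Wiberg bond orders in the IAO basis, at B3LYP-D3(BJ)/def2-SVP. How charge moves between the partners is the next question. The gap from the HOMO of partner A to the LUMO of partner B at B3LYP-D3(BJ)/def2-SVP, 6.4 eV, is smaller than the gap from the HOMO of partner B to the LUMO of partner A at B3LYP-D3(BJ)/def2-SVP, 8.0 eV. Across the pair, partner A has given up 0.19 e of charge at the transition state, and partner B has taken up 0.19 e of charge at the transition state.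

How far the four bonds have come is the remaining question. For the two bonds to H7, H7-C7 has made 50% of its change in bond order at the transition state, and H7-C3 has made 49% of its change in bond order. H7-C7 and H7-C3 are about equally far along at the transition state. For the two bonds to H8, O8-H8 has made 55% of its change in bond order at the transition state, and H8-O2 has made 55% of its change in bond order. On average the four forming and breaking bonds stand at 52% of their change in bond order, with a synchronicity of 0.96 at the transition state. The blind forecast that the transition state would be central holds: the transition state is central.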